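`C=[C:1]([O:9]C)[C:8](C)=[CH2:6]`

Groups to keep in mind here: the methoxy oxygen O9 sits on C1, a methyl group sits on the neighbouring C8, and C6 is a methylene end carrying two hydrogens: `C=[C:1]([O:9]C)[C:8](C)=[CH2:6]>>C=[C:1]=[C:8](C)[CH2:6][O:9]C`. This step is classed by the bonds that change in it: a carbon-oxygen bond forms, a carbon-oxygen bond breaks, a carbon-carbon single bond becomes a double bond and a carbon-carbon double bond becomes a single bond; the other members are steps that start from one molecule, taken from two public data sets and computed anew, that share this pattern. The sorting looks at the changing bonds and at which of them share an atom, at nothing beyond in the molecule; the members hold up to 10 non-hydrogen atoms.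

The reactant is a conjugated diene with a four-carbon chain: an unlabelled terminal methylene is double-bonded to C1, C1 is singly bonded to C8, and C8 is double-bonded to C6. With the methoxy group on a double-bond carbon, the C1 end is an enol ether. C1 and C8 carry no hydrogen, and C8 is the one atom between C1 and C6. O9 leaves C1 and ends up on C6: C1-O9 breaks and C6-O9 forms in the same step. C8-C6 drops to a single bond, and C1-C8 rises to a double bond. At the saddle point, C1, C8, C6 and O9 make a ring of four atoms. New in the product is an allene, with C1 as its middle carbon, double-bonded to both the terminal methylene and C8, and a methylene at C6 that bears O9 and is singly bonded to C8.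

Gas phase, electronic energies, barriers from the minimum at the reactant end of the path; the geometries come from B3LYP-D3(BJ)/def2-SVP. This step's barrier is 84.5 kcal/mol at M06-2X/def2-TZVP and 81.7 kcal/mol at ωB97M-V/def2-TZVP: it moves by -2.8 kcal/mol. Among the 302 steps of its class computed alike the median move is -3.6 kcal/mol; between -4.7 kcal/mol and -2.9 kcal/mol lie eight of ten: this step lies over the upper end of that span. Take the barrier at M06-2X/def2-TZVP of a next step computed alike and add the median of its class; the barrier at ωB97M-V/def2-TZVP should lie within 1.1 kcal/mol of that: in the class itself that held for eight of ten or more of the steps. This step's own barriers, 84.5 kcal/mol at M06-2X/def2-TZVP and 81.7 kcal/mol at ωB97M-V/def2-TZVP, differ by 2.8 kcal/mol; with the median added the sum reads 80.9 kcal/mol and misses by 0.8 kcal/mol: within the allowance; that allowance is the span's longer side from the median: a step can lie beyond the end nearer the median and within the allowance. This step is itself among the 302 steps counted.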